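`CC[C:3]1=[C:8](C)[C@H:1]2[N:5]=[N:10][C@:2]1(C)[N:7]=[N:11]2>>CC[c:3]1[c:2](C)[n:10][n:5][cH:1][c:8]1C.[N:11]#[N:7]`

`C[C@@:2]12[N:10]=[N:5][C@@H:1]([N:11]=[N:7]1)[C:8](C)=[C:3]2C(F)(F)F>>C[c:2]1[n:10][n:5][cH:1][c:8](C)[c:3]1C(F)(F)F.[N:11]#[N:7]`

The pair shown is made of two reactions of a single class: each time, from left to right as drawn, a retro-Diels-Alder loss of dinitrogen from the bicyclic adduct of an azine and an alkyne.

The ethyl member and the trifluoromethyl member share one bicyclic skeleton on the left-hand side: the bridgehead atoms C1 and C2 are linked by three two-atom bridges, made of C8 and C3, of N5 and N10, and of N7 and N11. On the right-hand side of each reaction stand two molecules: dinitrogen, made of N7 and N11, and a six-membered azine ring of C1, C8, C3, C2, N10 and N5. Two bonds break, C2-N7 and N11-C1, and no bond joins a new pair of atoms. N7-N11, drawn double on the left-hand side, is a triple bond on the right-hand side. C2-N10, C2-C3, C1-N5 and C1-C8, drawn single on the left-hand side, and N5-N10, drawn double there, are ring bonds of the azine on the right-hand side. The one group that is changed stands on C3: an ethyl group in the ethyl member, a trifluoromethyl group in the trifluoromethyl member. C3 is bonded to C2, an atom that loses a bond, and it is separated by C8 from C1, the other such atom. On the right-hand side the group stands on C3 of the azine, between C2 and C8.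

Both reaction energies are defined alike: the difference between the separate, relaxed molecules of the two sides, with the left-hand side subtracted; which member has the lower, that is the more negative, reaction energy is said only for differences above 1.0 kcal/mol; only the kind of energy changes; level and medium stay B3LYP-D3(BJ)/def2-SVP and the gas phase; the structures of reactants and products were optimised once, at B3LYP-D3(BJ)/def2-SVP, and their harmonic frequencies come from that level too; in the zero-point-corrected energy each molecule's electronic energy is raised by the zero-point energy of its harmonic vibrations.

In electronic energy, -59.0 kcal/mol is computed as the reaction energy of the ethyl member, -56.7 kcal/mol as that of the trifluoromethyl member: a difference of 2.3 kcal/mol, and the ethyl member lies lower.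

The ethyl member's reaction energy in the zero-point-corrected energy amounts to -61.2 kcal/mol, the trifluoromethyl member's to -59.0 kcal/mol: a difference of 2.2 kcal/mol, and the ethyl member lies lower.

The difference, the trifluoromethyl member's reaction energy less the ethyl member's, is what a formal exchange would cost or give: the trifluoromethyl member's reaction forwards together with the ethyl member's backwards.

The ethyl member's reaction energy shifts by -2.2 kcal/mol between electronic energy and the zero-point-corrected energy; the trifluoromethyl member's shifts by -2.3 kcal/mol; that takes the difference from +2.3 kcal/mol to +2.2 kcal/mol: a change of 0.1 kcal/mol.

For 53 counted pairs from 42 reactions of the class, signs aside, the median is 2.4 kcal/mol for a reaction energy's shift and 0.1 kcal/mol for a difference's change, and 0.2 kcal/mol bounds the change in eight pairs out of ten; a lower member can be named in electronic energy in 30 pairs: in the zero-point-corrected energy the same member is lower in 29, the other in none, and the call is too close in 1; the pairs counted for the class include this pair.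

For a pair of the class that was not counted, take the difference as it stands in electronic energy and use that value in the zero-point-corrected energy: eight pairs out of ten stay within 0.2 kcal/mol; in 29 of the 30 ranked pairs the lower member stays the same; a difference changes by 0.1 kcal/mol in the median, a reaction energy on its own shifts by 2.4 kcal/mol: at least twice as much; agreement between the two settings is counted; the accuracy of the harmonic treatment is a separate matter.

This pair: a change of 0.1 kcal/mol in the difference, within the 0.2 kcal/mol that covers eight pairs in ten; in electronic energy as in the zero-point-corrected energy, the lower reaction energy belongs to the ethyl member.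

How often such an estimate holds was counted on some computed cases of the class; for further cases it may hold less often.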